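What has to happen in `C[CH:4](O)[CH:3](O)[NH:5]N.[H]/[N:2]=[CH:6]\C>>C[CH:6]([NH2:2])[CH:4](C)O.N/[N:5]=[CH:3]/O`, and how much does the barrier of this step depend on the kind of calculation?

Two bonds have to be made in this step, C4-C6 and N2-H5, and two have to be broken, C4-C3 and H5-N5. By its class are meant the steps of two public data sets, computed anew, that share its pattern of bonds formed, broken and changed in order between the same elements.

Let us go through the partners patiently, beginning with what each one brings. One molecule, `C[CH:4](O)[CH:3](O)[NH:5]N`, is a chain of three carbons that ends in two nitrogens joined by a single bond. C3 carries a hydroxyl group, a hydrogen and N5. C4, its neighbour on the chain, carries a hydroxyl group, a hydrogen and a methyl group. N5 carries H5 and an amino group. The other molecule, `[H]/[N:2]=[CH:6]\C`, is an imine: N2 carries one hydrogen and is double-bonded to C6, and C6 carries a hydrogen and a methyl group. Every molecule on both sides is uncharged as drawn.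

Now read the changes off the labels. H5 passes from N5 to N2, and C4 passes from C3 to C6, taking its hydroxyl group, its hydrogen and its methyl group with it. C3-N5 rises to a double bond, and C6-N2 drops to a single bond. At the saddle point the reacting atoms form a ring of six atoms: H5, N2, C6, C4, C3 and N5.

New in `C[CH:6]([NH2:2])[CH:4](C)O` is the carbon-carbon bond between C4 and C6, and N2 now bears two hydrogens as an amino group on C6. New in `N/[N:5]=[CH:3]/O` is the double bond between C3 and N5, where C3 now bears a hydroxyl group and a hydrogen, and N5 bears an amino group.

The geometries come from B3LYP-D3(BJ)/def2-SVP; the barriers, electronic energies in the gas phase, count from the separated molecules. Between M06-2X/def2-TZVP and ωB97M-V/def2-TZVP this step's barrier moves by +1.8 kcal/mol: from 74.5 kcal/mol to 76.3 kcal/mol. That move has a median of +1.9 kcal/mol in its class (88 steps computed alike) and runs from +0.4 kcal/mol to +2.6 kcal/mol in eight of ten: this step lies inside that span. A next step of this class computed alike: its barrier at M06-2X/def2-TZVP plus the class's median, give or take 1.5 kcal/mol, is what to expect at ωB97M-V/def2-TZVP: it held in eight of ten or more of these steps. This step's own sum, 76.4 kcal/mol, misses its barrier at ωB97M-V/def2-TZVP by 0.1 kcal/mol: within the allowance; taken as it is, the barrier at M06-2X/def2-TZVP misses that at ωB97M-V/def2-TZVP by 1.8 kcal/mol; this step is itself among the 88 steps counted.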